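I begin with the groups that flank the moving bond. Here is my first structure: `[n:1]1[c:8]([NH:2][C:4]([c:3]2cc(cc[n:5]2)C(=S)N)=[O:7])n(C)c2ccc(C)cc21`, molecule A. Carbonyl carbon C4 holds O7 and, through C3, a pyridine ring. Ring nitrogen N5 sits beside C3, and a thioamide group sits elsewhere on that ring. N2 holds H2 and C8. C8 lies in a benzimidazole ring, between N1 and a ring nitrogen with a methyl group.

Here is my second structure: `c1cc(C(c2c(OCc3ccccc3)cc(c[c:13]2[NH:9][C:10](=[O:14])[CH2:11]C)C(=O)O)=O)ccc1`, molecule B. Carbonyl carbon C10 holds O14 and an ethyl group, attached at C11. N9 holds H9 and C13. C13 lies in a benzene ring. A benzoyl group occupies the ring carbon next to C13, and a benzyloxy group and a carboxylic acid sit further round.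

I compare the moving parts. The pattern repeats: a carbonyl carbon joined to a nitrogen, and that nitrogen holds a hydrogen and an aromatic ring carbon. The carbonyl carbon carries an aromatic ring in molecule A and an open chain in molecule B. The nitrogen carries a benzimidazole in molecule A and a substituted benzene ring in molecule B.

The step, each time, is a turn about the carbon-nitrogen bond of an N-aryl amide. I want coordinates before energies. Geometries and energies were produced by a neural network potential named OrbMol v2.

I walk through molecule A. C8 and H2 of molecule A trade places: C8 is on the side of O7 in the starting form, H2 in the final form. In the starting form the torsion angle O7-C4-N2-H2 of molecule A is about 170°, at the top of the barrier 52°, in the final form about -15°. The torsion angle O7-C4-N2-C8 of molecule A goes from about 10° in the starting form to -66° at the top of the barrier and to about -170° in the final form. At the top of the barrier both groups on N2 of molecule A lean toward O7, one on each face of the carbonyl plane. What happens to the bonds at the carbonyl carbon? C4-N2 of molecule A moves from 1.36 Å through 1.45 Å at the top of the barrier to 1.39 Å. At the top of the barrier C4-O7 of molecule A comes to 1.20 Å; it is 1.21 Å in the starting form and 1.20 Å in the final form. In the starting form C4-C3 of molecule A is 1.51 Å, at the top of the barrier 1.50 Å, in the final form 1.51 Å. What happens at the nitrogen? The total of the bond angles around N2 of molecule A goes from 357° in the starting form to about 330° at the top of the barrier and to 355° in the final form. The departure from flat about C8-N2 of molecule A goes from about 55° in the starting form to about 65° at the top of the barrier and to about 75° in the final form. The group joined through C4-C3 of molecule A turns as well. The contact H2···N5 of molecule A moves from 2.2 Å through 3.5 Å at the top of the barrier to 4.3 Å.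

I walk through molecule B. C13 and H9 of molecule B trade places: C13 is on the side of O14 in the starting form, H9 in the final form. C10-N9 of molecule B reads 1.44 Å at the top of the barrier, against 1.38 Å in the starting form and 1.38 Å in the final form. A turn about C11-C10 of molecule B comes with the motion. A turn about N9-C13 of molecule B comes with the motion.

I fix my energy scale. The zero is the first minimum, with gas-phase electronic energy. I read a saddle point 21.0 kcal/mol above the start for molecule A and a 15.4 kcal/mol barrier for molecule B. A single starting conformer stands behind each barrier. I look at the end points. The step of molecule A ends 7.5 kcal/mol above its start. The end of molecule B lies 7.3 kcal/mol above the start. I also note 13.5 kcal/mol for the reverse step of molecule A.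

OrbMol v2 aims to copy ωB97M-V in def2-TZVPD. I count what I have in hand. A single way over the top was computed for each molecule, and more may exist. Which barrier stands higher? The barrier of molecule A is 5.6 kcal/mol higher than that of molecule B. I set the drawings side by side again. These are different molecules, so a gap in barrier need not come from the axis alone.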